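Notes to self on this step: `c1ccc(cc1N/N=N/c1ccc(cc1)/C(=N\[H])N)[C:8]#[CH:5].[N:2](=[N+:3]=[N-:1])Cc1ccc(cc1)F>>c1c(-[c:8]2[cH:5][n:2](Cc3ccc(cc3)F)[n:3][n:1]2)cc(cc1)N/N=N/c1ccc(cc1)/C(=N\[H])N`.

On seeing the structures, the forecaster thought that both new bonds should form in a single step. The forecaster had the structures, the changing bonds, the method and what was asked, and no number.

Reading the drawing first. In the substrate, C8 is bonded to the aryl ring and C5 is the terminal alkyne carbon with its hydrogen. In the fluorobenzyl azide, N2 is bonded to the methylene, N3 is the middle nitrogen and N1 is the terminal one. The drawn product joins C5 to N2 and C8 to N1. Then C5, C8, N1, N2 and N3 all belong to the triazole ring.

The forecaster reasoned that the barrier would come chiefly from distorting the partners. It thought the azide would have to bend from linearity, and that the alkyne would have to bend at both carbons. The forecaster judged that the methylene would make the fluorobenzyl group act as an ordinary alkyl substituent with only a slight electronic effect. The aryl ring on the alkyne should offer some conjugative stabilisation, and the remote triazene and amidine groups should matter only slightly. The forecaster expected weak contacts between the two aromatic partners to survive in part at the saddle point. It reasoned that some of that contact would be lost in the compact approach geometry. The forecaster concluded with one figure for the barrier.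

Then the transition state. The forecaster reasoned that the terminal carbon C5 could approach more closely. The aryl group on C8 should stabilise developing charge or radical character at that carbon, which should leave that bond longer. The forecaster also thought that N2 would have a large coefficient in the azide's highest occupied orbital, and that this would favour bonding to C5. The forecaster expected C5-N2 at the saddle to be somewhat shorter than C8-N1, and it guessed a length for each.

Now the calculation. The drawing shows a cycloaddition of an azide to a terminal alkyne that gives the 1,4-triazole. The origin of both geometries and energies is the neural network potential OrbMol v2. The potential was built to copy ωB97M-V with def2-TZVPD. Energies and geometries both carry a correction from a small network taught on similar steps at the potential's target DFT level. Counting starts at the complex of the two partners, with gas-phase electronic energy.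

What is the barrier? The calculation finds an activation barrier of 26.9 kcal/mol. The blind guess of 21.0 kcal/mol for the barrier ended up 5.9 kcal/mol too low. The step as a whole carries a -65.9 kcal/mol reaction energy, between the two end minima. The barrier starts from one conformer and arrangement of the partners, and a lower one is not ruled out.

GFN2-xTB yielded charges and Wiberg bond orders. How far have the bonds changed at the saddle point? The two new bonds show a C5-N2 bond order of 0.28 at the transition state and a C8-N1 bond order of 0.25. The multiple bonds of the partners show a C5-C8 bond order of 2.52, an N2-N3 bond order of 1.45 and an N3-N1 bond order of 2.10.

Last, the distances. The two new bonds in the product come out at a C5-N2 distance of 1.35 Å at the end of the path and a C8-N1 distance of 1.36 Å at the end of the path. For the saddle point itself, the computed structure has C5-N2 at 2.09 Å in the transition state. The forecast of 2.12 Å for C5-N2 lay 0.03 Å too long. The other new bond comes with a C8-N1 length of 2.18 Å in the transition structure. The forecast of 2.22 Å for C8-N1 came out 0.04 Å too long.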